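The bonds to make in `C1CC1[N+:4](=[CH2:1])[O-:6].O=C/[CH:5]=[CH:2]/C(F)(F)F>>O=C[C@H:5]1[CH2:1][N:4](C2CC2)[O:6][C@@H:2]1C(F)(F)F` are C1-C5 and O6-C2. The step drawn here, read from left to right, is a 1,3-dipolar cycloaddition of a nitrone to an alkene. C1-N4 drops to a single bond, and C5-C2 drops to a single bond. The nitrone has a methylene end at C1, double-bonded to N4; N4 carries a cyclopropyl group and the formal positive charge, and O6 on N4 carries the formal negative charge. The alkene is a trans one with a hydrogen on each carbon, a formyl group on C5 and a trifluoromethyl group on C2. The methylene end of the nitrone is joined to the carbon with the formyl group, and its oxygen to the carbon with the trifluoromethyl group. The product is an isoxazolidine, a five-membered ring running C5, C1, N4, O6, C2 and back to C5, with no formal charges and with C5 and C2 as its two drawn stereocentres. The transition state is exo, with the formyl group as the reference group, and s-trans. Nothing was optimised in a solvent model: the gas-phase geometries are kept, and the energy in such a model is computed on them as they are; every barrier is taken from the separated molecules; one level serves throughout, B3LYP-D3(BJ)/def2-SVP, and the energies are electronic. From the gas phase to a conductor-like polarizable continuum model of toluene this step's barrier goes from 3.8 kcal/mol to 4.4 kcal/mol; the shift with the change of medium is +0.6 kcal/mol. Among the steps counted for the class, 489 in all, the shifts centre on a median of +1.6 kcal/mol, with eight of ten inside +0.9 kcal/mol to +2.4 kcal/mol; this step, itself counted, lies below that span. Should a further step of the class come up, the class's rule gives that step's barrier in the conductor-like model of toluene as the one in the gas phase plus 1.6 kcal/mol, plus or minus 0.8 kcal/mol, the farthest that the span runs from its median; the margin is on the shift alone, not on how true the continuum model is. Worked through for this step, 3.8 kcal/mol plus 1.6 kcal/mol equals 5.4 kcal/mol; the barrier computed in the conductor-like model of toluene is 4.4 kcal/mol; the two lie 1.0 kcal/mol apart, outside the margin; the barrier in the gas phase, left as it is, lies 0.6 kcal/mol from the value computed in the conductor-like model of toluene: nearer than the rule's estimate.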